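The forecaster in this case could see the structures, the bonds that change, and the level and medium of the calculation; it could see no number from that calculation, and so no energy, distance, bond order or charge. The step as drawn is `C[C:4](C)=[C:7](O)/[N:9]=[C:5](\C)N>>C[C:4]1(C)[N:9]2[C:7]1(O)[C:5]2(C)N`. In the open chain on the left, C4 carries two methyl groups and is double-bonded to C7. C7 bears the hydroxyl group and is joined to N9, and N9 is double-bonded to C5, which bears a methyl group and an amino group. On the right the same atoms make up a cage of two three-membered rings that share the edge between N9 and C7: one ring holds C4, N9 and C7, and the other holds N9, C7 and C5. Two bonds form in this step: C7-C5 closes and C4-N9 closes. In the same step C7-C4 drops to a single bond, and C5-N9 drops to a single bond. The reacting atoms form a ring of four atoms at the transition state.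

The forecaster reasoned that a concerted closure of two pi bonds would be electronically disfavoured, and that the short tether would leave no room for a twisted geometry to relieve this. It argued that the cage should lie far uphill of the chain because two pi bonds would be traded for two sigma bonds with very tight angles. It thought the hydroxyl group on C7 and the amino and methyl groups on C5 would stabilize the planar chain more than the pyramidalized cage. The forecaster inferred a definite figure for the barrier from these considerations. It concluded that so strongly endothermic a step should have a late transition state. The forecaster expected both forming bonds to be already fairly short at that point. It expected C4-N9 to be slightly shorter than C7-C5 because the contact of C4 with N9 should be the less unfavourable one. The contact between the two substituted carbons C7 and C5 was expected to lag a little.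

The energy of the climb is the first quantity to settle. Barriers are counted from the minimum at the reactant end of the path; unless something else is named they are given in electronic energy, in the gas phase, at ωB97M-V/def2-TZVP//B3LYP-D3(BJ)/def2-SVP. With the saddle point and the minima on both sides kept as optimised at B3LYP-D3(BJ)/def2-SVP, the barrier in electronic energy above the minimum at the reactant end of the path in the gas phase comes to 74.8 kcal/mol at B3LYP-D3(BJ)/def2-SVP, 74.0 kcal/mol at M06-2X/def2-TZVP and 73.5 kcal/mol at ωB97M-V/def2-TZVP. The blind forecast of 60.0 kcal/mol for the barrier in electronic energy above the minimum at the reactant end of the path at ωB97M-V/def2-TZVP//B3LYP-D3(BJ)/def2-SVP in the gas phase lies 13.5 kcal/mol under the calculated value. The calculation assigns the step a 43.0 kcal/mol reaction energy in electronic energy between the minima at the two ends of the path at ωB97M-V/def2-TZVP//B3LYP-D3(BJ)/def2-SVP in the gas phase.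

The geometry comes next, one new bond at a time, beginning with the contact between the two carbons. The optimised structure has a C7-C5 distance of 1.56 Å at the transition state, beside a C7-C5 distance of 1.47 Å at the product end of the path. The blind forecast of 2.05 Å for C7-C5 at the transition state is 0.49 Å longer than the calculated value. The other new bond joins C4 to N9. Its computed distances are a C4-N9 distance of 2.24 Å and a C4-N9 distance of 1.50 Å at the product end of the path. The blind forecast of 1.95 Å for C4-N9 at the transition state is 0.29 Å shorter than the calculated value.

The electronic description of the same geometry needs its terms defined. Charges are IAO charges and bond orders are Wiberg bond orders in the IAO basis, at B3LYP-D3(BJ)/def2-SVP. On C4 the calculation has a charge of -0.10 e on C4 at the reactant end of the path, and next a charge of 0.16 e on C4 at the transition state. On N9 it has a charge of -0.39 e on N9 at the reactant end of the path, and next a charge of -0.48 e on N9 at the transition state. The new bonds carry a bond order of 0.77 for C7-C5 and a bond order of 0.41 for C4-N9. The two old double bonds carry a bond order of 1.21 for C7-C4 and a bond order of 1.12 for C5-N9. Expressed as progress, C7-C5 has covered 80% of the way to its product bond order, and C4-N9 has covered 42% of the way to its product bond order. On average the two forming bonds stand at 61% of their change in bond order, and the computed path has a synchronicity of 0.69 at the transition state. The path has a single stage, and along the path C4-N9 lags behind C7-C5. The blind forecast that C4-N9 would be the shorter forming bond, with C7-C5 lagging, does not hold. As for the position of the saddle point on the path, the blind forecast that the transition state would be late holds: the saddle point is late.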